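In `CC[N:1](/[CH:5]=[N:6]/C(OC)OC)[C:7](C)=O>>CC/[N:1]=[CH:5]/[N:6](C(OC)OC)[C:7](C)=O`, C7-N6 has to be made and C7-N1 has to be broken. C7 is the carbonyl carbon of the acetyl group, which stands on N1 in the reactant, beside the ethyl group, and on N6 in the product, beside the dimethoxymethyl group. The drawing asks for one thing more: N1-C5 rises to a double bond and C5-N6 drops to a single bond. As drawn, from left to right, this step is a 1,3-shift of an acyl group between the two nitrogens of an amidine.

What has to be known now? How high is the saddle point between these two structures, and how far does that figure differ from level to level? The saddle point and the minima on both sides were optimised at B3LYP-D3(BJ)/def2-SVP, and every other level is a single point on those geometries. Energies are given in electronic energy at B3LYP-D3(BJ)/def2-SVP in the gas phase and a barrier is counted from the reactant at its lowest located minimum, unless something else is named.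

Take the differences before any barrier. What happens if the functional of the geometry's level stays and the basis set is exchanged? With B3LYP-D3(BJ)/def2-SVP as the reference, B3LYP-D3(BJ)/6-31G(d)//B3LYP-D3(BJ)/def2-SVP moves the barrier, counted from the reactant at its lowest located minimum, by no more than 0.2 kcal/mol, in electronic energy in the gas phase: the two values count as about the same. And a different functional on that new basis set? With B3LYP-D3(BJ)/def2-SVP as the reference, M06-2X/6-31G(d)//B3LYP-D3(BJ)/def2-SVP gives a barrier, counted from the reactant at its lowest located minimum, that is 3.0 kcal/mol higher, in electronic energy in the gas phase. What of yet another functional, put first on the basis set of the geometry's level? With B3LYP-D3(BJ)/def2-SVP as the reference, ωB97X-D/def2-SVP//B3LYP-D3(BJ)/def2-SVP moves the barrier, counted from the reactant at its lowest located minimum, by no more than 0.5 kcal/mol, in electronic energy in the gas phase: the two values count as about the same. The same functional can then be tried on the two remaining basis sets, one after the other. With B3LYP-D3(BJ)/def2-SVP as the reference, ωB97X-D/6-311+G(d,p)//B3LYP-D3(BJ)/def2-SVP gives a barrier, counted from the reactant at its lowest located minimum, that is 1.2 kcal/mol higher, in electronic energy in the gas phase. With B3LYP-D3(BJ)/def2-SVP as the reference, ωB97X-D/def2-TZVP//B3LYP-D3(BJ)/def2-SVP gives a barrier, counted from the reactant at its lowest located minimum, that is 1.6 kcal/mol higher, in electronic energy in the gas phase.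

Differences alone leave the sceptic asking for the figures themselves, so here they come in the same sequence. The calculation puts the step at a barrier that comes to 39.4 kcal/mol in electronic energy above the reactant at its lowest located minimum at B3LYP-D3(BJ)/def2-SVP in the gas phase. The exchange of basis set leaves the step with a barrier that comes to 39.6 kcal/mol in electronic energy above the reactant at its lowest located minimum at B3LYP-D3(BJ)/6-31G(d)//B3LYP-D3(BJ)/def2-SVP in the gas phase. The different functional on that basis set brings a barrier that comes to 42.4 kcal/mol in electronic energy above the reactant at its lowest located minimum at M06-2X/6-31G(d)//B3LYP-D3(BJ)/def2-SVP in the gas phase. Next in the series stands a barrier that comes to 39.9 kcal/mol in electronic energy above the reactant at its lowest located minimum at ωB97X-D/def2-SVP//B3LYP-D3(BJ)/def2-SVP in the gas phase. Then comes a barrier that comes to 40.6 kcal/mol in electronic energy above the reactant at its lowest located minimum at ωB97X-D/6-311+G(d,p)//B3LYP-D3(BJ)/def2-SVP in the gas phase. The series closes with a barrier that comes to 41.0 kcal/mol in electronic energy above the reactant at its lowest located minimum at ωB97X-D/def2-TZVP//B3LYP-D3(BJ)/def2-SVP in the gas phase.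

One question is still open: how do the two ends of the path, `CCN(/C=N/C(OC)OC)C(C)=O` and `CC/N=C/N(C(C)=O)C(OC)OC`, stand to each other? The geometry's own level assigns the step a reaction energy that comes to 1.7 kcal/mol in electronic energy between the reactant and the product, each at its lowest located minimum at B3LYP-D3(BJ)/def2-SVP in the gas phase. The first single point assigns it a reaction energy that comes to 2.0 kcal/mol in electronic energy between the reactant and the product, each at its lowest located minimum at B3LYP-D3(BJ)/6-31G(d)//B3LYP-D3(BJ)/def2-SVP in the gas phase. The next entry is a reaction energy that comes to 2.2 kcal/mol in electronic energy between the reactant and the product, each at its lowest located minimum at M06-2X/6-31G(d)//B3LYP-D3(BJ)/def2-SVP in the gas phase. After it stands a reaction energy that comes to 1.6 kcal/mol in electronic energy between the reactant and the product, each at its lowest located minimum at ωB97X-D/def2-SVP//B3LYP-D3(BJ)/def2-SVP in the gas phase. The series goes on with a reaction energy that comes to 2.6 kcal/mol in electronic energy between the reactant and the product, each at its lowest located minimum at ωB97X-D/6-311+G(d,p)//B3LYP-D3(BJ)/def2-SVP in the gas phase. It closes with a reaction energy that comes to 3.1 kcal/mol in electronic energy between the reactant and the product, each at its lowest located minimum at ωB97X-D/def2-TZVP//B3LYP-D3(BJ)/def2-SVP in the gas phase.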